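Begin with what is drawn. The nitrone `CC/[CH:5]=[N+:7](/C)[O-:1]` has an ethyl group on its carbon C5 and a methyl group on its nitrogen N7, and the oxygen O1 is attached to that same nitrogen. The alkene `FC(F)(F)[CH:9]=[CH2:6]` has a trifluoromethyl group on C9, while its other carbon, C6, is a plain methylene end. What must happen? C5 and O1 each need a bond to one alkene carbon, and there are two ways to share them out. In `CC/[CH:5]=[N+:7](/C)[O-:1].FC(F)(F)[CH:9]=[CH2:6]>>CC[C@H:5]1[N:7](C)[O:1][CH2:6][C@@H:9]1C(F)(F)F`, C5-C9 and O1-C6 form, and the carbon bearing the trifluoromethyl group ends up bonded to C5: this pair goes by the name substituted carbon at carbon. In `CC/[CH:5]=[N+:7](/C)[O-:1].FC(F)(F)[CH:9]=[CH2:6]>>CC[C@@H:5]1[N:7](C)[O:1][C@@H:9](C(F)(F)F)[CH2:6]1`, C5-C6 and O1-C9 form, and the same carbon ends up bonded to oxygen: this pair goes by the name substituted carbon at oxygen. Either way C5-N7 drops to a single bond and C6-C9 drops to a single bond. Each pair also comes in two shapes. The endo and exo forms of the carbon pair lead to `CC[C@@H]1[C@@H](C(F)(F)F)CON1C` and `CC[C@@H]1[C@H](C(F)(F)F)CON1C`, and those of the oxygen pair lead to `CC[C@H]1C[C@H](C(F)(F)F)ON1C` and `CC[C@H]1C[C@@H](C(F)(F)F)ON1C`. Four paths therefore leave the same two molecules.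

What would one guess from these drawings alone? The forecaster reasoned that C5-C9 would put two substituted centres side by side. The forecaster argued that the forming oxygen-carbon bond would tolerate the trifluoromethyl group, and that the fluorines would stabilise negative character developing at C9. The forecaster expected that both oxygen paths would have lower barriers than both carbon paths. The forecaster reasoned that with no pi system on the trifluoromethyl group only repulsion would remain in the endo arrangement. The forecaster expected that exo would lie below endo in each pair, and that the endo carbon path would have the highest barrier of the four.

What follows is electronic energy at ωB97M-V/def2-TZVP on geometries from B3LYP-D3(BJ)/def2-SVP in the gas phase, with each barrier counted from the separated molecules, wherever nothing else is named. On the four barriers, the blind forecast that the barriers would rise in the order the exo substituted carbon at oxygen path, the endo substituted carbon at oxygen path, the exo substituted carbon at carbon path and the endo substituted carbon at carbon path does not hold: in rising order of the barrier in electronic energy above the separated molecules at ωB97M-V/def2-TZVP//B3LYP-D3(BJ)/def2-SVP in the gas phase: the endo substituted carbon at carbon path, 10.1 kcal/mol; the exo substituted carbon at oxygen path, 11.7 kcal/mol, and the endo substituted carbon at oxygen path, 12.1 kcal/mol, and the exo substituted carbon at carbon path, 12.3 kcal/mol, about the same.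

How wide is the spread? It comes to a range of 2.2 kcal/mol between the lowest and the highest value of the barrier in electronic energy above the separated molecules at ωB97M-V/def2-TZVP//B3LYP-D3(BJ)/def2-SVP in the gas phase in the series. Now take the endo path of the carbon pair and the exo path of the oxygen pair. The barrier in electronic energy above the separated molecules at ωB97M-V/def2-TZVP//B3LYP-D3(BJ)/def2-SVP in the gas phase of the exo substituted carbon at oxygen path lies 1.6 kcal/mol above that of the endo substituted carbon at carbon path, and the endo substituted carbon at carbon path is favoured over the exo substituted carbon at oxygen path, of the paths computed. Within the two endo paths, the barrier in electronic energy above the separated molecules at ωB97M-V/def2-TZVP//B3LYP-D3(BJ)/def2-SVP in the gas phase of the endo substituted carbon at carbon path lies 2.0 kcal/mol below that of the endo substituted carbon at oxygen path.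

What do the four transition states look like? In each of them the reacting atoms form a ring of five atoms. To say how far a bond has come, one needs a measure: the bond orders are of Wiberg's kind, in the IAO basis, at B3LYP-D3(BJ)/def2-SVP. The optimised structure has 2.21 Å for C5-C9 and 2.03 Å for O1-C6 at the transition state of the endo substituted carbon at carbon path, and the two forming bonds have made 39% of their change in bond order on average. Are the two new bonds in balance there? O1-C6 and C5-C9 are about equally far along at the transition state of the endo substituted carbon at carbon path. The exo partner comes to 2.25 Å for C5-C9 and 2.03 Å for O1-C6 at the transition state of the exo substituted carbon at carbon path, and the two forming bonds have made 39% of their change in bond order on average. The same question gets its own answer here: O1-C6 and C5-C9 are about equally far along at the transition state of the exo substituted carbon at carbon path. Turning to the oxygen pair, the calculation has 2.13 Å for C5-C6 and 2.15 Å for O1-C9 at the transition state of the endo substituted carbon at oxygen path, and the two forming bonds have made 38% of their change in bond order on average. Its exo member shows 2.15 Å for C5-C6 and 2.14 Å for O1-C9 at the transition state of the exo substituted carbon at oxygen path, and the two forming bonds have made 37% of their change in bond order on average.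

How even is the making of the two bonds across all four? In rising order of the synchronicity at the transition state: the endo substituted carbon at oxygen path, 0.88, and the exo substituted carbon at oxygen path, 0.89, about the same; the exo substituted carbon at carbon path, 0.95, and the endo substituted carbon at carbon path, 0.96, about the same. And where on the path do these saddle points stand? The transition state is early in all four paths.

What about the products? In rising order of the reaction energy in electronic energy between the separate, relaxed molecules of the two sides at ωB97M-V/def2-TZVP//B3LYP-D3(BJ)/def2-SVP in the gas phase: the endo substituted carbon at carbon path, -34.9 kcal/mol, and the endo substituted carbon at oxygen path, -34.4 kcal/mol, and the exo substituted carbon at oxygen path, -34.3 kcal/mol, about the same; the exo substituted carbon at carbon path, -32.5 kcal/mol.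

A sceptic still asks how much hangs on the method. The geometry's own level gives a 4.3 kcal/mol barrier in electronic energy above the separated molecules at B3LYP-D3(BJ)/def2-SVP in the gas phase on the endo substituted carbon at carbon path. Beside it stands a 5.7 kcal/mol barrier in electronic energy above the separated molecules at B3LYP-D3(BJ)/def2-SVP in the gas phase on the exo substituted carbon at oxygen path.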